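The groups at the reacting atoms can be read off the drawing: `[CH2:5]=[N+:1]=[N-:2].C[C:7](CO)=[CH2:6]>>C[C@@:7]1(CO)[CH2:5][N:1]=[N:2][CH2:6]1`. The step drawn here, read from left to right, is a 1,3-dipolar cycloaddition of a diazo compound to an alkene.

What is the diazo partner? `[CH2:5]=[N+:1]=[N-:2]` is diazomethane, a chain of three atoms: C5, N1 and N2. C5 is a methylene end with two hydrogens and no other substituent. N1, the middle atom, carries the formal positive charge. N2, the terminal atom, carries the formal negative charge and has no hydrogen.

What sits on the alkene? In `[CH2:6]=[C:7](C)CO`, C6 is a bare methylene end with two hydrogens. C7 has no hydrogen and bears a methyl group and a hydroxymethyl group. The oxygen of the hydroxymethyl group is attached to the carbon next to C7, and its bonds stay as drawn.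

Which atoms join? Two bonds form, one at each end of the diazo chain. C5-C7 forms between the methylene end of diazomethane and the substituted alkene carbon. N2-C6 forms between the terminal nitrogen and the methylene end of the alkene. N1 takes no new partner.

What becomes of the multiple bonds? C5-N1 drops to a single bond, and C7-C6 drops to a single bond. N1-N2 is drawn double on both sides of the arrow.

What is new in the product? `C[C:7]1(CO)[CH2:5][N:1]=[N:2][CH2:6]1` holds a new five-membered ring of three carbons and two nitrogens, and neither nitrogen bears a formal charge. C7 now has four carbon neighbours: the methyl carbon, the hydroxymethyl carbon, C5 and C6.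

On geometries from B3LYP-D3(BJ)/def2-SVP throughout: electronic energies in the gas phase, with barriers from the separated molecules. -1.1 kcal/mol: by so much this step's barrier moves from M06-2X/def2-TZVP, 19.3 kcal/mol, to ωB97M-V/def2-TZVP, 18.2 kcal/mol. Eight of ten of the 633 steps of its class computed alike show a move between -2.0 kcal/mol and -0.9 kcal/mol, with a median of -1.5 kcal/mol: this step lies inside that span. For a next step of this class computed alike: add the class's median to the barrier at M06-2X/def2-TZVP and allow for 0.6 kcal/mol: so near the sum came to the barrier at ωB97M-V/def2-TZVP in eight of ten or more of these steps. For this step the sum is 17.8 kcal/mol and the barrier at ωB97M-V/def2-TZVP 18.2 kcal/mol: 0.4 kcal/mol apart, within the allowance.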